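Which bonds change in `CS[C:7]([O:5][CH2:4][C:9](C)=[CH2:8])=[S:6]>>CS[C:7](=[O:5])[S:6][CH2:8][C:9](C)=[CH2:4]`, and where does the barrier of this step stand among the steps of its class? C7 carries a methylthio group, a double bond to S6 and a single bond to O5. O5 bears the methylene carbon C4, and C4 is joined to C9, which carries a methyl group and a double bond to the methylene carbon C8. The step drawn here, read from left to right, is a concerted [3,3] rearrangement of an O-allylic thiono compound to the S-allylic thiolo compound. S6-C8 forms and O5-C4 breaks, and S6 now bears the carbon chain that O5 bore. At the saddle point the reacting atoms form a ring of six atoms, chair in shape. In the product, C7-O5 rises to a double bond and S6-C7 drops to a single bond; C9-C8 drops to a single bond and C4-C9 rises to a double bond, leaving C4 as the methylene end. Counted from the reactant at its lowest located minimum: electronic energies, gas phase, geometries from B3LYP-D3(BJ)/def2-SVP throughout. -1.4 kcal/mol: by so much this step's barrier moves from B3LYP-D3(BJ)/def2-SVP, 24.2 kcal/mol, to B3LYP-D3(BJ)/def2-TZVP, 22.8 kcal/mol. Among the 201 steps of its class computed alike the median move is -1.4 kcal/mol; between -2.1 kcal/mol and -0.8 kcal/mol lie eight of ten: this step lies inside that span. The barrier at B3LYP-D3(BJ)/def2-TZVP of a next step computed alike is estimated by its barrier at B3LYP-D3(BJ)/def2-SVP with the class's median added, give or take 0.7 kcal/mol: in the class itself that held for eight of ten or more of the steps. If nothing is added, this step's barrier at B3LYP-D3(BJ)/def2-SVP is 1.4 kcal/mol off the one at B3LYP-D3(BJ)/def2-TZVP; the class's median added gives a sum of 22.8 kcal/mol, 0.0 kcal/mol away: within the allowance. This step is itself among the 201 steps counted.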